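In `O=C1CC[N+:3](=[CH2:9])[N-:4]1` a five-membered ring holds two adjacent nitrogens, N3 and N4. N3 carries the formal positive charge and a double bond to C9, a bare methylene with no substituent beyond its hydrogens. N4 carries the formal negative charge and is bonded to the ring carbonyl carbon. The remaining two ring atoms are methylene groups that link N3 to that carbonyl carbon. The partner is `CCC[C:5]#[C:1]C`, an internal alkyne in which C5 carries a propyl group and C1 carries a methyl group. Neither alkyne carbon holds a hydrogen.

C9 and N4 can each bond to either alkyne carbon, and this gives two pairings. In path 2, drawn as `O=C1CC[N+:3](=[CH2:9])[N-:4]1.CCC[C:5]#[C:1]C>>CCC[C:5]1=[C:1](C)[N:4]2C(=O)CC[N:3]2[CH2:9]1`, C9-C5 and N4-C1 form: the propyl-bearing carbon joins the methylene and the methyl-bearing carbon joins the acylated nitrogen. In path 1, drawn as `O=C1CC[N+:3](=[CH2:9])[N-:4]1.CCC[C:5]#[C:1]C>>CCC[C:5]1=[C:1](C)[CH2:9][N:3]2CCC(=O)[N:4]21`, C9-C1 and N4-C5 form: the methyl-bearing carbon joins the methylene and the propyl-bearing carbon joins N4. On both paths C9-N3 drops to a single bond, and the triple bond between C1 and C5 ends as a double bond. Each product, `CCCC1=C(C)N2C(=O)CCN2C1` and `CCCC1=C(C)CN2CCC(=O)N12`, consists of two five-membered rings that share a nitrogen-nitrogen bond. The two products differ in where the propyl and methyl groups stand on the new ring double bond.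

From these structures one would expect the choice to rest on subtle effects. The forecaster reasoned that neither a methyl nor a propyl group would act as a donor or acceptor of any strength. It reasoned that the alkyne would therefore be nearly symmetric in electronic terms. The forecaster argued that polarization and the placing of the groups beside the two ends would both lean weakly toward path 2. The forecaster expected that path 2 would keep only a very slight edge, and that the two barriers would be about the same.

The level is ωB97M-V/def2-TZVP//B3LYP-D3(BJ)/def2-SVP in the gas phase, the energies are given in electronic energy and a barrier is counted from the separated molecules, unless something else is named. On the two barriers, the blind forecast that the two barriers would come out about the same holds: the barrier in electronic energy above the separated molecules at ωB97M-V/def2-TZVP//B3LYP-D3(BJ)/def2-SVP in the gas phase on path 1, 10.2 kcal/mol, and that on path 2, 10.7 kcal/mol, are about the same.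

Now the saddle points. Bond orders are Wiberg bond orders in the IAO basis and charges are IAO charges, at B3LYP-D3(BJ)/def2-SVP. In each path C9 meets one alkyne carbon and N4 meets the other. The optimised structure of path 1 has lengths of 2.12 Å for C9-C1 and 2.41 Å for N4-C5 at the transition state of path 1. Path 2 shows lengths of 2.13 Å for C9-C5 and 2.39 Å for N4-C1 at the transition state of path 2. The transition state is early in both paths.

Set side by side, the barrier in electronic energy above the separated molecules at ωB97M-V/def2-TZVP//B3LYP-D3(BJ)/def2-SVP in the gas phase of path 2 and that of path 1 lie 0.5 kcal/mol apart, which counts as about the same. Path 1 and path 2 lie too close to name a winner.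

The next question concerns the charges on the reacting atoms. The two paths are about the same in the charge on C9 and the charge on N4, all at the transition state. In path 1 the carbon bonding to C9 is C1, and the carbon bonding to N4 is C5. The transition state of path 1 has C1 with a charge of -0.10 e at the transition state of path 1 and C5 with a charge of 0.01 e. In path 2 the carbon bonding to C9 is C5, and the carbon bonding to N4 is C1. The transition state of path 2 has C5 with a charge of -0.11 e at the transition state of path 2 and C1 with a charge of 0.00 e.

Beyond the saddle points lie the two bicyclic products. For these, the reaction energy in electronic energy between the separate, relaxed molecules of the two sides at ωB97M-V/def2-TZVP//B3LYP-D3(BJ)/def2-SVP in the gas phase on path 1, -59.3 kcal/mol, and that on path 2, -58.6 kcal/mol, are about the same. Returning to the barriers, the barrier in electronic energy above the separated molecules at B3LYP-D3(BJ)/def2-SVP in the gas phase on path 1, 5.1 kcal/mol, and that on path 2, 6.0 kcal/mol, are about the same.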